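`CO[C:5]1([O:8]C)[NH:3][CH:2]1N>>[H]/[N:3]=[C:5](\OC)[CH:2](N)[O:8]C` and `C[CH:6](C=O)[C-:1]=[NH2+:10]>>C/[C:6](C=O)=[CH:1]/[NH2:10]`: the first reaction and the second reaction, each as drawn. When the barrier of the methoxy shift that opens a three-membered ring is set against the barrier of the hydrogen shift from carbon to carbon, how wide is the gap in electronic energy and in free energy, and how much does it move between the two?

I begin with the first reaction and read it the way I read any scheme. The starting material `CO[C:5]1([O:8]C)[NH:3][CH:2]1N` is a three-membered ring made of two carbons and one nitrogen, an aziridine. C5 is the ring carbon that carries two methoxy groups. One of them is attached through O8, and the other takes no part. N3 is the ring nitrogen and carries one hydrogen. C2 is the other ring carbon, and it holds one hydrogen and a free amino group. Nothing in the drawing bears a formal charge. The hydrogens here: six on the two methyl groups, one on N3, one on C2 and two on the amino group, ten bonds to hydrogen.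

Now the changes. The ring bond C2-N3 breaks, and with it the ring is gone. C5-O8 breaks too, and C2-O8 forms: the methoxy group steps from one ring carbon over to its neighbour. C5-N3 rises to a double bond. Two bonds break and one forms. At the saddle point the reacting atoms C2, N3, C5 and O8 form a ring of four atoms. The product `[H]/[N:3]=[C:5](\OC)[CH:2](N)[O:8]C` is an open chain. C5 now has a double bond to N3, which keeps its hydrogen, and one methoxy group stays on C5. C2 holds the amino group, its hydrogen and the methoxy group that arrived through O8. All ten bonds to hydrogen sit where they sat at the start.

The second reaction starts from `C[CH:6](C=O)[C-:1]=[NH2+:10]`, an open chain. C6 carries a methyl group, an aldehyde group, the hydrogen H6 and the carbon C1. C1 has no hydrogen of its own and is drawn with a negative formal charge. It is double bonded to N10, which carries two hydrogens and a positive formal charge. Counting the hydrogens again: three on the methyl group, one on the aldehyde carbon, H6 on C6 and two on N10, seven bonds to hydrogen.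

C6-H6 breaks and C1-H6 forms: the hydrogen moves to the carbon next door. N10-C1 drops to a single bond, and C6-C1 rises to a double bond. One bond breaks and one forms. At the saddle point three of the four named atoms form a ring, and a bond that changes lies outside it. In the product `C/[C:6](C=O)=[CH:1]/[NH2:10]` both formal charges are gone. N10 is a plain amino group on C1, C1 carries the former H6, and C6 keeps its methyl and aldehyde groups across the new double bond. There are seven bonds to hydrogen again, but one of them now ends at a different carbon.

Side by side, each drawing shows a group moving from one carbon to the adjacent carbon, and each shows a carbon-nitrogen bond changing its drawn order, up in the aziridine, down in the charged chain. The differences are many. One molecule has a ring to open and the other has none. One is drawn neutral throughout and the other starts with two formal charges. What travels is an oxygen with its methyl group in one case and a bare hydrogen in the other. Sorted by what moves and by how many molecules take part, one or more of the bonds that form or break in the second reaction end at a hydrogen atom, in the first reaction none does; both start from one molecule and end as one.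

All barriers here stand at ωB97M-V/def2-TZVP on geometries from B3LYP-D3(BJ)/def2-SVP in the gas phase; each barrier is counted from the minimum at the reactant end of the path. Temperature 298.15 K; zero-point and thermal terms from a frequency calculation at B3LYP-D3(BJ)/def2-SVP. From electronic energy to free energy, the first reaction's barrier in kcal/mol reads 33.7 (electronic energy), 31.4 (zero-point energy added), 31.5 (enthalpy), 31.7 (free energy, harmonic, 1 atm), 31.5 (free energy, low modes after Grimme, 1 M). The barrier of the second reaction, kind by kind, in kcal/mol: 28.7 (electronic energy), 26.2 (with zero-point energy), 26.1 (enthalpy), 26.5 (free energy, harmonic, 1 atm), 26.4 (free energy, low modes after Grimme, 1 M). From 1 atm to 1 M neither free-energy barrier moves: in each reaction one species becomes one saddle point. What is left of the last step once the standard state is set aside, about -0.2 in the first reaction and about 0.0 kcal/mol in the second, is the low modes' treatment after Grimme.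

For the methoxy shift and the hydrogen shift side by side, adding zero-point energy moves the first reaction's barrier by -2.3 and the second's by -2.5 kcal/mol: about the same step in both. Bonds to hydrogen come next: the first reaction has ten modes above 2,500 cm-1 in the reactant and ten at the saddle point; the second has seven and six; in both the first count equals the number of bonds to hydrogen atoms. In the calculation, the modes above 2,500 cm-1 move the first reaction's barrier by -0.3 and the second's by -4.0 kcal/mol: the second reaction's part is the lower by 3.7 kcal/mol; all other modes together move the first's by -2.0 and the second's by +1.5 kcal/mol. Among pairs built like the present one, this pair's two zero-point steps are about the same; in 79 of 100 pairs of this kind the zero-point step is the lower where a hydrogen is among the atoms whose bonds form or break. As for the methoxy shift among its own kind, -2.3 kcal/mol is the first reaction's zero-point step; the 2,894 reactions from one molecule with no hydrogen among the atoms whose bonds form or break, whose changing bonds close a ring of four, have a median of -1.9, with the first tenth at -3.3 and the last at -0.8 kcal/mol: it lies between the two tenths. Turning to the hydrogen shift from carbon to carbon, the second reaction's zero-point step, -2.5 kcal/mol, lies above the last tenth of the 830 reactions from one molecule, where a hydrogen goes from carbon to carbon: median -3.7, first and last tenth -5.2 and -2.7 kcal/mol. Back to the methoxy shift against the hydrogen shift: the first reaction's barrier less the second's is +5.0 kcal/mol in electronic energy and +5.1 kcal/mol in free energy (low modes after Grimme, 1 M): the gap moves by no more than 1.0 kcal/mol.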